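Here is the drawing: `O=C(/C=C/c1ccc(O)c(O)c1)O[CH2:5][C@@:1]1([OH:7])[CH2:4][CH2:10][C@:6]([OH:2])([C:3](=O)O)[CH2:11][C@H:8]1[O:9]C(=O)/C=C/c1ccc(O)c(O)c1`. Behind both geometries and energies stands a neural network potential named OrbMol v2. Start at the far end of the arm on C5, at a benzene ring carrying adjacent hydroxyls. From there, an alkene leads to an ester carbonyl, whose single-bonded oxygen connects to the methylene C5. C5 is bonded to C1, a ring carbon that also holds the hydroxyl O7. Going round, C1-C4 and C4-C10 bring us to C6, which holds the hydroxyl O2 and the acid carbon C3. Then come C11 and C8, which holds the ester oxygen O9 of a matching arm, and C8 closes back onto C1. The moving part is this carbocycle, C1-C4-C10-C6-C11-C8. The motion is a cyclohexane ring moving out of its chair. The chair is the one in which C5 on C1 is equatorial, O7 on C1 is axial, O2 on C6 is axial, C3 on C6 is equatorial and O9 on C8 is axial.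

The forecaster counted O2, O7 and O9 as axial oxygens in that chair, with O2 and O9 on the same face and O7 anti to O9, and took the contact between O2 and O9 as the only real strain, partly offset by a hydrogen bond from the hydroxyl on O2 to O9 or the acid. Leaving the chair looked cheaper than in bare cyclohexane, since splaying O2 away from O9 relieved that clash, twisting the C1-C8 bond brought O7 and O9 roughly gauche for a new hydroxyl-to-ester contact, and the flexible arms could relax while keeping any stacking. Against that, the forecaster reasoned, the fully substituted centres C1 and C6 resisted torsional change and picked up new eclipsing near the top, and the hydrogen bond at O2 could stretch before any new contact formed. O7 and O2 sat on opposite faces, so no bridge across the ring helped the twist-boat. The forecaster therefore put the barrier near the usual ring-flip value, slightly lowered, and placed the twist-boat somewhat below the parent ring's gap, thanks to the relieved diaxial strain and the gained gauche contact.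

Now the calculation. The potential was fitted to ωB97M-V/def2-TZVPD. A chair stands at the start and a twist-boat at the end. The ring's puckering amplitude is 0.57 Å in the chair, 0.53 Å at the top and 0.77 Å in the twist-boat. Counting starts at the first minimum, with gas-phase electronic energy. The path climbs to a saddle point 12.4 kcal/mol above the start. One initial conformer lies behind the barrier. For the barrier the guess was 9.5 kcal/mol, 2.9 kcal/mol too low. The step ends 2.6 kcal/mol above its start. On end minus start the forecaster offered 3.5 kcal/mol, which is 0.9 kcal/mol too high. The twist-boat sits behind a return barrier of 9.8 kcal/mol. A chair with an axial group need not be the lower of the ring's two chairs. The other chair lies beyond this step and was not calculated.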